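The bonds to be made in `Clc1ccccc1[C:9]#[N+:3][O-:8].C[C:5](C)=[CH2:6]>>C[C:5]1(C)[O:8][N:3]=[C:9](c2ccccc2Cl)[CH2:6]1` are C9-C6 and O8-C5, and no bond breaks outright. The other changes are changes of order: C9-N3 drops to a double bond, and C6-C5 drops to a single bond. O8-N3 is drawn as a single bond on both sides of the arrow.

One partner, `[O-:8][N+:3]#[C:9]c1ccccc1Cl`, is a nitrile oxide. Its C9 carries a chlorophenyl group, whose chlorine stands on the ring carbon next to the point of attachment; C9 is triple-bonded to N3, and N3 is joined to O8. As drawn, N3 bears a formal positive charge and O8 a formal negative one. The other partner, `[CH2:6]=[C:5](C)C`, is an alkene with two unlike ends: C6 is a methylene end, and C5 carries two methyl groups.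

The atoms C9, N3 and O8 form a chain, and its two ends are the atoms that gain a new bond. The labels fix the orientation: C9 meets the methylene end C6, and O8 meets C5, the carbon with the two methyl groups. Both new bonds form in the same step, and a single saddle point separates the complex of the two partners from the product. At that saddle point the reacting atoms C9, C6, C5, O8 and N3 form a ring of five atoms.

The drawn product is `C[C:5]1(C)[CH2:6][C:9](c2ccccc2Cl)=[N:3][O:8]1`. In it, C5 is joined to O8 and C6 and keeps both methyl groups; C6 is a ring methylene between C5 and C9; C9 keeps the chlorophenyl group and is doubly bonded to N3; and N3 is singly bonded to O8. Neither N3 nor O8 bears a formal charge there. The bonds of the chlorophenyl group and of the methyl groups stay as drawn.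

How high is this saddle point?

No structure was relaxed in a solvent: each number there rests on single points at the gas-phase geometries and is set against the gas phase; energies are electronic, at B3LYP-D3(BJ)/def2-SVP, the barrier counted from the complex of the two partners; 0.5 kcal/mol or less counts as about the same. For this ring closure the calculation gives a barrier of 15.9 kcal/mol in the gas phase. For acetonitrile, the conductor-like model lowers the barrier by 0.1 kcal/mol; SMD lowers it by 0.4 kcal/mol: both count as about the same as in the gas phase. For toluene, the conductor-like model leaves the barrier unchanged to the tenth of a kcal/mol; SMD raises it by 0.1 kcal/mol: both count as about the same as in the gas phase. Between the two solvents in the conductor-like model the barrier differs by 0.1 kcal/mol, which counts as about the same. By charge is meant the IAO charge. The labelled atoms are C9, the carbon bearing the chlorophenyl group, N3 and O8 of the nitrile oxide, and C5 and C6 of the alkene; at them C9-C6 and O8-C5 form, C9-N3 drops to a double bond, C6-C5 drops to a single bond, and O8-N3 is drawn single throughout. The labelled atoms bear about as much charge, whatever its sign, at the transition state as at the reactant end of the path. Take 100 steps computed alike whose labelled atoms bear about as much charge, signs aside, at the transition state: acetonitrile in the conductor-like model lowers the barrier in 54 of them, leaves it about the same in 33 and raises it in 13; this step is among the 33 with about the same barrier; in SMD acetonitrile leaves this step's barrier about the same.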